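I stand at the reactant end. No bond has changed yet. I write the step down as drawn: `C=C/[CH:6]=[N+:2](/C)[O-:5].CCO[C:3]#[CH:1]>>C=C[C@@H:6]1[N:2](C)[O:5][C:3](OCC)=[CH:1]1`.

The step drawn here, read from left to right, is a 1,3-dipolar cycloaddition of a nitrone to an alkyne.

I read the left partner. C6 is double-bonded to N2 and carries a vinyl group and a hydrogen. N2 carries a methyl group and O5. N2 has a formal plus charge, O5 a formal minus charge.

Now the right partner. C1 and C3 share a triple bond. C1 carries a hydrogen. C3 carries an ethoxy group through its oxygen.

Then the right side of the arrow. Two bonds form: C6-C1 and O5-C3. C6 joins C1, and O5 joins C3, so a ring closes. The product holds a ring of five atoms: C6, N2, O5, C3, C1. C6-N2 drops to a single bond. C1-C3 is drawn triple on the left and double on the right. The formal charges are gone. The ethoxy group stays on C3, next to O5 in the ring. The vinyl group stays on C6. The methyl group stays on N2.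

That is all the drawing tells me. The rest needs numbers. I fix my terms now. For energies, what follows is electronic energy at B3LYP-D3(BJ)/def2-SVP in the gas phase wherever nothing else is named, with each barrier counted from the complex of the two partners. For bonds, the bond orders are of Wiberg's kind, in the IAO basis.

Where does the transition state lie? The transition state comes at 36% of the stretch of the path in which the bonds change. At that point I look at the pairs C6 and C1, O5 and C3. 36% into the stretch of the path in which the bonds change, the electronic energy at B3LYP-D3(BJ)/def2-SVP in the gas phase stands at 17.6 kcal/mol above the complex of the two partners; C6-C1 is 2.19 Å long (bond order 0.33), O5-C3 is 2.18 Å long (0.27).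

How high is the climb? The calculation gives a barrier in electronic energy above the complex of the two partners at B3LYP-D3(BJ)/def2-SVP in the gas phase that comes to 17.6 kcal/mol. Right beside it stands a barrier in electronic energy above the complex of the two partners at ωB97M-V/def2-TZVP//B3LYP-D3(BJ)/def2-SVP in the gas phase that comes to 19.3 kcal/mol.

How far have the bonds come at the transition state? Judged by how far the bond changes have come at the transition state, 30% on average (under 40% early, over 60% late), the transition state is early; the per cent of the stretch says where it lies on the way, which is another measure. Along the path the bonds change in one stage.

Now I move on along the path. What do C6-C1 and O5-C3 look like near the close of the stretch? 99% into the stretch of the path in which the bonds change, the electronic energy at B3LYP-D3(BJ)/def2-SVP in the gas phase stands at 33.7 kcal/mol below the complex of the two partners; C6-C1 is 1.55 Å long (bond order 0.96), O5-C3 is 1.46 Å long (0.94).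

The point at 99% of that stretch is not the path's end: its energy stands 7.8 kcal/mol above the minimum at the product end of the path. For the step as drawn, the calculation finds a reaction energy in electronic energy between the minima at the two ends of the path at B3LYP-D3(BJ)/def2-SVP in the gas phase that comes to -41.5 kcal/mol.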